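The bonds to be made in `FC(F)(F)[C:3]#[N+:9][S-:1].C/[CH:7]=[N:2]/c1ccc(Cl)cc1>>C[C@H:7]1[C:3](C(F)(F)F)=[N:9][S:1][N:2]1c1ccc(Cl)cc1` are C3-C7 and S1-N2. Nothing is drawn as breaking outright: C7-N2 drops to a single bond, and C3-N9, drawn triple on the left, is drawn double on the right. The step drawn here, read from left to right, is a 1,3-dipolar cycloaddition of a nitrile sulfide to an imine. This way round is computed here as a rival to the other one; whether partners of these two kinds take it in an experiment is not said here. Of the two molecules, partner A is `FC(F)(F)[C:3]#[N+:9][S-:1]`, which bears S1, C3 and N9, and partner B is `C/[CH:7]=[N:2]/c1ccc(Cl)cc1`, which bears N2 and C7.

Partner A is drawn with a formal positive charge on N9 and a formal negative charge on S1, and neither formal charge remains in the product. C3 and S1 are the two ends of its chain of three atoms, while C7 and N2 are the two atoms of the imine link in partner B. C3 pairs with C7 and S1 pairs with N2, so a ring closes. The product ring is five-membered and holds one sulfur, two nitrogens and two carbons. The trifluoromethyl group stands on C3, a methyl group and a hydrogen stand on C7, and the chlorophenyl ring stands on N2. S1 and N9 carry no substituent.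

Several questions remain open in these drawings. Does an intermediate lie between the two ends of the path, or do both new bonds arise in one passage? If there is a saddle point, which new bond has come further there, and how much of each change has been made? Does charge pass from one partner to the other? How high is the climb, and where does the step end?

The path has a single stage. The optimised transition state has C3-C7 at 2.09 Å and S1-N2 at 2.79 Å at the transition state, on the way to C3-C7 measuring 1.54 Å at the product end of the path and S1-N2 measuring 1.77 Å. The motion across this saddle point appears as a single imaginary frequency of 366i cm-1, and of the stretching of the two forming bonds in the imaginary mode, C3-C7 makes up 90%.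

To gauge how far each bond has come, note that the charges are IAO charges and the bond orders are of Wiberg's kind, in the IAO basis, at B3LYP-D3(BJ)/def2-SVP. In this structure, the bond order of S1-N2 at the transition state, 0.21, is smaller than that of C3-C7, 0.35. C3-C7 has made 37% of its change in bond order at the transition state, and S1-N2 has made 22% of its change in bond order. As for the sequence, along the path C3-C7 changes before S1-N2. Placing the saddle point between the two ends, the two forming bonds have made 29% of their change in bond order on average at the transition state, and this is an early transition state.

Turning to the charge between the partners, the calculation places a net charge of 0.00 e on partner A at the transition state and a net charge of 0.00 e on partner B at the transition state. Within partner A, S1 goes from a charge of -0.04 e on S1 at the reactant end of the path to a charge of 0.16 e on S1 at the transition state.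

That leaves the energies, and what follows is electronic energy at M06-2X/def2-TZVP on geometries from B3LYP-D3(BJ)/def2-SVP in the gas phase wherever nothing else is named, with each barrier counted from the complex of the two partners. The climb to the saddle point comes out as a barrier in electronic energy above the complex of the two partners at M06-2X/def2-TZVP//B3LYP-D3(BJ)/def2-SVP in the gas phase that comes to 18.2 kcal/mol. The product closes the path, with a -33.6 kcal/mol reaction energy in electronic energy between the minima at the two ends of the path at M06-2X/def2-TZVP//B3LYP-D3(BJ)/def2-SVP in the gas phase.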